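Look at the groups on and next to the reacting atoms in this step: `C[c:4]1[n:10][n:5][cH:2][n:9][n:8]1.COC[C:1]#[C:11]C>>COC[C:1]1=[C:11](C)[C@H:2]2[N:5]=[N:10][C@:4]1(C)[N:8]=[N:9]2`. The step drawn here, read from left to right, is a Diels-Alder reaction of an azine with an alkyne. The azine on the left is a tetrazine, a six-membered ring of four nitrogens and two carbons, with N8 and N10 flanking C4, and N5 and N9 flanking C2. What sits on C4? A methyl group. And on C2? A hydrogen. The alkyne has two different ends: C1 carries a methoxymethyl group, C11 a methyl group. Which atoms meet? C4 joins C1 and C2 joins C11, and C4-C1 and C2-C11 are the two new bonds. Which bonds are gone? None between any two atoms; what differs is the bond order. C1-C11, a triple bond on the left, is a double bond on the right. In the azine ring, C4-N8, C4-N10, N9-C2 and N5-C2 each drop to a single bond, while N8-N9 and N10-N5 each rise to a double bond. What is the product, then? A bicycle with C2 and C4 as its bridgeheads, spanned by three two-atom bridges: N10-N5, N8-N9 and C1-C11. Electronic energies in the gas phase are used throughout; reaction energies are differences between the separate, relaxed molecules of the two sides; the two levels differ in how the energy is computed, not in the structures: the geometries are those of B3LYP-D3(BJ)/def2-SVP. For this step the calculation gives a reaction energy of -36.2 kcal/mol at M06-2X/def2-TZVP and of -39.8 kcal/mol at ωB97M-V/def2-TZVP: the reaction energy shifts by -3.6 kcal/mol. Within the class, over 182 counted steps, shifts run from -4.0 kcal/mol to -2.2 kcal/mol in eight cases of ten, with a median of -3.1 kcal/mol; among those counted, this step lies inside that span. With a further step of this class in hand, the class's rule gives that step's reaction energy at ωB97M-V/def2-TZVP as the one at M06-2X/def2-TZVP less 3.1 kcal/mol, usually to within 0.9 kcal/mol, that span's farthest reach from its median; the margin is on the shift between the two levels alone, not on how accurate either level is. This step by the rule: -36.2 kcal/mol less 3.1 kcal/mol comes to -39.3 kcal/mol, where ωB97M-V/def2-TZVP gives -39.8 kcal/mol, a gap of 0.5 kcal/mol, inside the margin; the rule aside, 3.6 kcal/mol separates the value at M06-2X/def2-TZVP from the value at ωB97M-V/def2-TZVP.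

How often such an estimate holds was counted on some computed cases of the class; for further cases it may hold less often.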